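`C/[N+:6]([O-:4])=[CH:5]/C1CC1.CCOC[C:1]#[CH:2]`

We look first at what sits on the reacting atoms. C5 carries a cyclopropyl group and one hydrogen, and it is double-bonded to N6. N6 carries a methyl group and a formal positive charge, and O4 on N6 carries a formal negative charge. On the alkyne, C2 is the terminal carbon with its hydrogen, while C1 bears a methylene group that leads through an ether oxygen to an ethyl group. The step on the board is `C/[N+:6]([O-:4])=[CH:5]/C1CC1.CCOC[C:1]#[CH:2]>>CCOC[C:1]1=[CH:2][C@@H:5](C2CC2)[N:6](C)[O:4]1`. Two bonds form, C5-C2 and O4-C1. C5-N6 drops to a single bond, and C2-C1 drops to a double bond. The product holds a five-membered ring.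

The step drawn here, read from left to right, is a 1,3-dipolar cycloaddition of a nitrone to an alkyne.

The forecaster reasoned that the alkyne was unactivated, with no conjugating acceptor. It expected the ether oxygen to ease the climb only slightly through induction. The cyclopropyl group should change the picture little. The barrier should lie a bit above that of an alkene partner because the in-plane distortion of the alkyne would cost somewhat more. The forecaster reasoned that pi bonding would give way to two new single bonds, so the step should release energy. It expected the weak nitrogen-oxygen single bond of the product to temper that release.

We work in the setting, unless another is named: electronic energy, ωB97M-V/def2-TZVP//B3LYP-D3(BJ)/def2-SVP, the gas phase, with a barrier measured from the separated molecules. The calculation finds a barrier of 12.5 kcal/mol at ωB97M-V/def2-TZVP//B3LYP-D3(BJ)/def2-SVP in the gas phase, in electronic energy, above the separated molecules. The blind forecast of 19.0 kcal/mol for the barrier in electronic energy above the separated molecules at ωB97M-V/def2-TZVP//B3LYP-D3(BJ)/def2-SVP in the gas phase turned out 6.5 kcal/mol too high.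

Now we go through the kinds of energy at the same saddle point. Next on the board stands a barrier of 13.5 kcal/mol at ωB97M-V/def2-TZVP//B3LYP-D3(BJ)/def2-SVP in the gas phase, in electronic energy with zero-point energy, above the separated molecules. Then we write a barrier of 13.0 kcal/mol at ωB97M-V/def2-TZVP//B3LYP-D3(BJ)/def2-SVP in the gas phase, in enthalpy, above the separated molecules. The free energy enters with a barrier of 26.1 kcal/mol at ωB97M-V/def2-TZVP//B3LYP-D3(BJ)/def2-SVP in the gas phase, in free energy (harmonic, 1 atm), above the separated molecules. The treatment of low modes after Grimme lets each vibration's entropy lie between that of a harmonic oscillator and that of a free rotor, closer to the rotor the softer the vibration, while zero-point energy and enthalpy stay harmonic. With that treatment we have a barrier of 27.1 kcal/mol at ωB97M-V/def2-TZVP//B3LYP-D3(BJ)/def2-SVP in the gas phase, in free energy (low modes after Grimme, 1 atm), above the separated molecules. A change of standard state gives a barrier of 24.2 kcal/mol at ωB97M-V/def2-TZVP//B3LYP-D3(BJ)/def2-SVP in the gas phase, in free energy (harmonic, 1 M), above the separated molecules. With both changes in place we arrive at a barrier of 25.2 kcal/mol at ωB97M-V/def2-TZVP//B3LYP-D3(BJ)/def2-SVP in the gas phase, in free energy (low modes after Grimme, 1 M), above the separated molecules.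

So far we have counted from the separated molecules. Now we start from the complex that the two partners form. From there the calculation has a barrier of 19.0 kcal/mol at ωB97M-V/def2-TZVP//B3LYP-D3(BJ)/def2-SVP in the gas phase, in electronic energy, above the complex of the two partners. The same start also carries a barrier of 20.0 kcal/mol at ωB97M-V/def2-TZVP//B3LYP-D3(BJ)/def2-SVP in the gas phase, in free energy (low modes after Grimme, 1 M), above the complex of the two partners. Counted from the complex of the two partners the barrier in electronic energy at B3LYP-D3(BJ)/def2-SVP in the gas phase is 9.4 kcal/mol higher than counted from the separated molecules. The depth of the complex is no sharp number here: in a double-zeta basis close partners borrow each other's basis functions, and that lowers both the complex and the transition state by a few kcal/mol against the separated molecules.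

Now we turn to where the step leads. The path ends with a -43.4 kcal/mol reaction energy at ωB97M-V/def2-TZVP//B3LYP-D3(BJ)/def2-SVP in the gas phase, in electronic energy, between the minima at the two ends of the path. We also write a -39.8 kcal/mol reaction energy at B3LYP-D3(BJ)/def2-SVP in the gas phase, in electronic energy, between the minima at the two ends of the path. We finish on a -49.3 kcal/mol reaction energy at ωB97M-V/def2-TZVP//B3LYP-D3(BJ)/def2-SVP in the gas phase, in electronic energy, between the separate, relaxed molecules of the two sides. The blind forecast of -41.0 kcal/mol for the reaction energy in electronic energy between the separate, relaxed molecules of the two sides at ωB97M-V/def2-TZVP//B3LYP-D3(BJ)/def2-SVP in the gas phase turned out 8.3 kcal/mol too high.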